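Which bonds have to be made and broken in `C1C[N+:7]([O-:9])=[CH:5]C1.FC(F)C[C:4]#[CH:3]>>FC(F)C[C:4]1=[CH:3][C@@H:5]2CCC[N:7]2[O:9]1`? As drawn, from left to right, this step is a 1,3-dipolar cycloaddition of a nitrone to an alkyne. Two bonds form: C5-C3 joins the nitrone carbon of `[O-:9][N+:7]1=[CH:5]CCC1` to the terminal alkyne carbon of `[CH:3]#[C:4]CC(F)F`, and O9-C4 joins the nitrone oxygen to the inner alkyne carbon. No bond is drawn as breaking. C5-N7 drops to a single bond, and C3-C4, a triple bond in the alkyne, is a double bond in the product. In the nitrone, N7 bears the formal positive charge and O9, bonded to it, the formal negative charge; the product bears neither. C5 carries one hydrogen and belongs to a five-membered ring with N7 and three methylene carbons. C3 carries one hydrogen, and C4 carries a methylene group that ends in a difluoromethyl group. In the product, O9, N7, C5, C3 and C4 make up a new five-membered ring, which shares C5-N7 with the ring of the nitrone. C5 is a stereocentre there, drawn with one configuration. Barriers are told in electronic energy, at B3LYP-D3(BJ)/def2-SVP; no structure was relaxed in a solvent model: each such model acts on the gas-phase geometries as they are; a barrier is counted from the separated molecules. From the gas phase to a conductor-like polarizable continuum model of toluene this step's barrier goes from 4.0 kcal/mol to 6.7 kcal/mol, and the shift is +2.7 kcal/mol. Among the steps counted for the class, 474 in all, the median of the shifts is +2.1 kcal/mol, and +1.3 kcal/mol to +2.7 kcal/mol is the span of eight in ten; this step is one of the counted; it lies at the upper edge of that span. As for a further step of this class, to get the barrier in the conductor-like model of toluene, add 2.1 kcal/mol to the one in the gas phase; the margin on that is 0.8 kcal/mol, the span's greatest distance from the median; the margin is as wide as the shift scatters in the class and says nothing of a model's accuracy. This step's barrier by the rule is 4.0 kcal/mol plus 2.1 kcal/mol, which is 6.1 kcal/mol, while the conductor-like model of toluene gives 6.7 kcal/mol; the gap, 0.6 kcal/mol, lies inside the margin; with nothing added the gap would be 2.7 kcal/mol.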